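Given `COC(=O)[CH:4]=[N+:2]=[N-:6].Fc1c(F)c(F)c(C[C:1]#[CH:8])c(F)c1F>>COC(=O)[C@@H:4]1[N:2]=[N:6][CH:8]=[C:1]1Cc1c(F)c(F)c(F)c(F)c1F`, the forecaster thought of the carbon end of the diazo group as its nucleophilic terminus. The step drawn here, read from left to right, is a 1,3-dipolar cycloaddition of a diazo compound to an alkyne. Partner A is `COC(=O)[CH:4]=[N+:2]=[N-:6]`, which bears N2, C4 and N6, and partner B is `[CH:8]#[C:1]Cc1c(F)c(F)c(F)c(F)c1F`, which bears C1 and C8. Read off the drawing, C4 bears the ester group, C1 bears the pentafluorobenzyl group, and C8 is the terminal alkyne carbon. Two bonds form, C4-C1 and N6-C8. C4-N2 drops to a single bond, and C1-C8 drops from a triple to a double bond. The product holds a ring of five atoms.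

What has to be known before any height can be named? First, where the two new bonds stand at the top of the path. The forecaster reasoned that C4-C1 would run ahead of N6-C8, because the carbon terminus would be the stronger nucleophile. It expected both separations to stay long, with C4-C1 the shorter of the two. The forecaster concluded that the transition state would be early, with both forming bonds long and the dipole nearly linear. Then the height itself. The forecaster reasoned that bending a linear diazo compound and a linear alkyne into a cyclic arrangement would have its price. It expected the ester to damp the reactivity of the diazo compound. It also expected the methylene to insulate the alkyne from the aryl group, so that activation would be weak.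

Is there one saddle point to speak of? The calculation locates a transition state with a single imaginary frequency of 487i cm-1. The path has a single stage.

How long are the forming bonds there? The optimised structure has a C4-C1 distance of 2.31 Å at the transition state, and the forecast of 2.20 Å for C4-C1 proved 0.11 Å too short, which counts as a hit. The nitrogen-carbon contact comes with an N6-C8 distance of 2.15 Å. The forecast of 2.50 Å for N6-C8 proved 0.35 Å too long. The guess that C4-C1 would be the shorter of the two did not hold. What scale do these distances belong to? The finished ring has a C4-C1 distance of 1.50 Å at the product end of the path and an N6-C8 distance of 1.42 Å.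

A distance is a poor measure of bonding on its own, so what do the bond orders say? The charges are IAO charges and the bond orders are of Wiberg's kind, in the IAO basis, at B3LYP-D3(BJ)/def2-SVP. Back at the transition state, the calculation has C4-C1 with a bond order of 0.30 at the transition state and N6-C8 with a bond order of 0.33. The bonds of the partners stand at C4-N2 with a bond order of 1.25, C1-C8 with a bond order of 2.52 and N2-N6 with a bond order of 2.30. The two forming bonds have made 30% of their change in bond order on average. At the transition state, C4-C1 and N6-C8 are about equally far along. How is this point on the path to be placed? The blind forecast that the transition state would be early holds: this is an early transition state.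

Has charge passed between the molecules by then? Partner A has given up 0.04 e of charge at the transition state, and partner B has taken up 0.04 e of charge at the transition state. Which orbital pairing has the narrower gap? The gap from the HOMO of partner A to the LUMO of partner B at B3LYP-D3(BJ)/def2-SVP, 5.7 eV, is larger than the gap from the HOMO of partner B to the LUMO of partner A at B3LYP-D3(BJ)/def2-SVP, 5.3 eV.

What remains is the energy, and that needs its terms stated. What follows is free energy (harmonic, 1 M) at B3LYP-D3(BJ)/def2-TZVP on geometries from B3LYP-D3(BJ)/def2-SVP in the gas phase, with each barrier counted from the complex of the two partners, wherever nothing else is named. What does the bending cost each molecule? The electronic distortion energy of partner B at B3LYP-D3(BJ)/def2-SVP in the gas phase, 13.9 kcal/mol, is smaller than that of partner A, 21.7 kcal/mol. And what comes back from their contact? The 21.7 kcal/mol of electronic energy to distort partner A, the 13.9 kcal/mol of electronic energy to distort partner B and the electronic interaction energy of -23.5 kcal/mol between them add up to the barrier of 12.1 kcal/mol in electronic energy above the separated molecules at B3LYP-D3(BJ)/def2-SVP in the gas phase.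

Where does the path end? It closes with a reaction energy of -27.8 kcal/mol in free energy (harmonic, 1 M) between the minima at the two ends of the path at B3LYP-D3(BJ)/def2-TZVP//B3LYP-D3(BJ)/def2-SVP in the gas phase.

How high, then, is the step itself? The climb carries a barrier that comes to 28.3 kcal/mol in free energy (harmonic, 1 M) above the complex of the two partners at B3LYP-D3(BJ)/def2-TZVP//B3LYP-D3(BJ)/def2-SVP in the gas phase. The blind forecast of 24.0 kcal/mol for the barrier in free energy (harmonic, 1 M) above the complex of the two partners at B3LYP-D3(BJ)/def2-TZVP//B3LYP-D3(BJ)/def2-SVP in the gas phase proved 4.3 kcal/mol too low. For steps of this kind the more reliable ωB97M-V/def2-TZVP puts the reaction energy about 8 kcal/mol lower than B3LYP-D3(BJ)/def2-TZVP does, which would make it about -36 kcal/mol in free energy for this step.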